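The structures as drawn: `CC(C)c1ccc(Cc2c(C(F)(F)F)n[nH][c:4]2[O-:5])cc1.[CH3:6][Cl:8]>>CC(C)c1ccc(Cc2c(C(F)(F)F)n[nH][c:4]2[O:5][CH3:6])cc1.[Cl-:8]`. O5 carries the formal negative charge and sits on ring carbon C4. One neighbour of C4 is a ring nitrogen bearing hydrogen; the other is a ring carbon bearing a methylene link to a para-isopropylphenyl ring, and the ring carbon beyond that one bears the trifluoromethyl group. C6 is a methyl carbon, bonded to three hydrogens and Cl8. The change drawn is a displacement of halide from an alkyl halide by an aryloxide. The O5-C6 bond forms and the C6-Cl8 bond breaks.

Note to self: one saddle point, several numbers. How high is the barrier in bare electronic energy? What does free energy do to it? And what does it come to when the count begins with the two partners in contact, and with them apart?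

For everything below, numbers mean gas-phase electronic energy, counted from the separate molecules, except where stated. OrbMol v2 (a neural network potential) supplied both geometries and energies. This step carries a barrier of 9.1 kcal/mol above the isolated molecules, in electronic energy. The barrier comes from a single initial conformer.

Next, the kind of energy. Treating low modes after Grimme means giving each vibration an entropy between that of a harmonic oscillator and that of a free rotor, closer to the rotor the softer the vibration, while zero-point energy and enthalpy stay harmonic. The barrier from the separated molecules climbs by 11.8 kcal/mol when free energy (Grimme's treatment of low modes, at 298 K and 1 atm) is used instead of electronic energy. That gives the step a barrier of 20.9 kcal/mol above the isolated molecules, in free energy.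

Now the zero. Two partners offer two counts: one with the molecules apart, one with the pair in contact at the minimum on the reactant side. Back in electronic energy, the second count comes to a barrier of 17.6 kcal/mol above the complex of both partners, in electronic energy. The electronic barrier is 8.5 kcal/mol higher from the complex of the two partners than from the isolated molecules. The same count in free energy comes to a barrier of 19.8 kcal/mol above the complex of the two partners, in free energy. The potential approximates ωB97M-V with def2-TZVPD.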